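`[Au+:5]<-1(<-[C:2]2N(C(=C(N2C)C)C)C)<-[C:1](#[C:3]1c1cc(-c2oc(nn2)-c2c(N)cccc2)c(O)cc1[NH2:4])C`

The organic partner is an aryl alkyne held side-on by gold: Au5 sits on C1 and C3, C1 carries a methyl group, and C3 is bonded to a benzene ring whose neighbouring ring carbon bears the amino nitrogen N4. The same benzene ring also carries a hydroxyl group and an oxadiazole ring, and the oxadiazole in turn bears an aminophenyl group. The step leads from this alkyne complex to a gold-bound indolium form, in which C1 and C3 belong to a new ring with N4 and a pair of benzene carbons: `[Au+:5]<-1(<-[C:2]2N(C(=C(N2C)C)C)C)<-[C:1](#[C:3]1c1cc(-c2oc(nn2)-c2c(N)cccc2)c(O)cc1[NH2:4])C>>[Au:5]([C:3]1=[C:1]([NH2+:4]c2c1cc(-c1oc(-c3ccccc3N)nn1)c(c2)O)C)<-[C:2]1N(C)C(=C(C)N1C)C`. The origin of geometries and energies is the neural network potential OrbMol v2. At the start Au5 carries a tetramethyl imidazolylidene carbene. What happens here is the closure of a five-membered ring by a neighbouring heteroatom on a gold-bound alkyne. As the drawing has it, C1-N4 forms, and Au5-C1 breaks.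

The drawing leaves several questions open. How far does N4 stand from C1 in the transition structure, and has gold already let go of C1 by then? What becomes of the alkyne carbons and of the angle at C3? Does the metal keep its hold on C3 and on the carbene? What does the ring formation cost, and what does it return?

C1-N4 runs from 2.30 Å in the transition state to 1.53 Å in the product form. Au5-C1 measures 2.80 Å in the transition structure, against 2.25 Å in the reactant form and 3.10 Å in the product form. C3-C1 runs from 1.23 Å in the reactant form to 1.26 Å at the saddle and to 1.33 Å in the product form. The angle Au5-C3-C1 is 75° in the reactant form, 111° at the saddle point and 131° in the product form. Au5-C3 runs from 2.23 Å through 2.09 Å at the transition state to 2.05 Å. The carbene carbon has its own pair of readings. In the reactant form Au5-C2 is 2.04 Å, at the transition state 2.04 Å, in the product form 2.05 Å. The angle C2-Au5-C3 passes from 171° at the transition state to 174° in the product form.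

The energies remain. OrbMol v2 approximates ωB97M-V/def2-TZVPD; a small network trained at this level on like steps corrected its electronic energies. The whole is a cation with one charge, computed without a counterion. The measure is gas-phase electronic energy, from the first minimum, unless noted. The ring formation passes through a saddle point 17.5 kcal/mol above the start in electronic energy. The barrier is that of a single starting conformer. Alongside that barrier stands 19.1 kcal/mol as the free energy of activation at 298 K and one atmosphere (low modes after Grimme). Thermal terms come from the potential without the correction. Counted from the start, the final form is 1.7 kcal/mol lower in electronic energy. The electronic energies hold no zero-point energy. The free energy of the step at 298 K comes to 3.2 kcal/mol.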